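Across `c1cc[c:8]([O:4][C:2](C2CCC2)=[S:6])cc1>>c1cc[c:8]([S:6][C:2](C2CCC2)=[O:4])cc1`, the bond to be made is C8-S6 and the bond to be broken is C8-O4. The step drawn here, read from left to right, is a 1,3 shift of an aryl group from oxygen to sulfur in O-aryl thiono compounds. The reactant is a thiono ester of cyclobutanecarboxylic acid whose single-bonded oxygen carries an unsubstituted phenyl ring. C8 is the ring carbon of that phenyl group that bears oxygen, and it is bonded to two further ring carbons, each of which carries one hydrogen. O4 is the bridging atom, singly bonded to C8 and to C2. C2 is the thiocarbonyl carbon, doubly bonded to the terminal sulfur S6, and its third substituent is a cyclobutyl group, a saturated four-membered carbocycle joined to C2 through one ring carbon. S6 has no other substituent in the reactant, and no hydrogen stands on O4, S6 or C2. The atoms S6, C2, O4 and C8 form an open chain, with S6 and C8 at its two ends and no bond between them. On the path to the product, C2-S6 drops to a single bond and O4-C2 rises to a double bond. New in the product is the thioester unit: S6 bears the phenyl ring through C8 and is also bonded to C2, while O4 is a terminal carbonyl oxygen. Both barriers start from the reactant at its lowest located minimum; B3LYP-D3(BJ)/def2-SVP is the level of geometries, harmonic frequencies and energies alike; the gas is ideal, 1 atm, 298.15 K; in this class one molecule passes through the saddle point. Three terms lead from the electronic barrier to the free energy of activation: zero-point energy, thermal enthalpy, and minus the temperature times the entropy, each as a change. On this step a correction of -0.4 kcal/mol links the electronic barrier, 42.6 kcal/mol, to the barrier in free energy, 42.2 kcal/mol. -1.1 kcal/mol is the median correction over 253 of the class's steps, and -1.8 kcal/mol to -0.4 kcal/mol holds four in five of them; the step told here lies at the upper end of that range. With 1.1 kcal/mol taken off, the electronic barrier met the barrier in free energy within 0.7 kcal/mol in at least four of five counted steps; the same serves for a further step of the class. What the median correction gives here, 41.5 kcal/mol, misses the computed 42.2 kcal/mol by 0.7 kcal/mol: inside the margin.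

How often such an estimate holds was counted on some computed cases of the class; for further cases it may hold less often.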